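I read the groups. `CCC/[CH:3]=[N+:7]1\CCC(=O)[N-:1]1` has C3 with a propyl chain and one hydrogen, doubly bonded to N7. N7 carries the positive charge. N1 carries the negative charge, is bonded to N7 and stands next to a carbonyl carbon. N1 and N7 lie in a five-membered ring with that carbonyl carbon and two methylene groups. The partner is `C[N:4]=[CH2:2]`. C2 is a methylene end, doubly bonded to N4, and N4 bears a methyl group.

Now the whole step: `CCC/[CH:3]=[N+:7]1\CCC(=O)[N-:1]1.C[N:4]=[CH2:2]>>CCC[C@H:3]1[N:7]2CCC(=O)[N:1]2[CH2:2][N:4]1C`. As drawn, from left to right, this step is a 1,3-dipolar cycloaddition of an azomethine imine to an imine. Two bonds form, C3-N4 and N1-C2. C3-N7 drops to a single bond. N4-C2 drops to a single bond. I check the product atom by atom. C3 ends up bonded to N4, N7 and the propyl chain. N1 ends up bonded to C2, N7 and the carbonyl carbon. N4 ends up bonded to C3, C2 and its methyl group. The structures are clear.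

The geometries come from B3LYP-D3(BJ)/def2-SVP in the gas phase. The saddle point, of exo shape, and the minima on both sides were optimised there. Every other level I use is a single point on those structures. Three questions are open. How high is the barrier at each level? How far does that number differ from the one at the geometry's own level? What reaction energy stands beside it?

I start where the structures were found. Energies are given in electronic energy at B3LYP-D3(BJ)/def2-SVP in the gas phase and a barrier is counted from the separated molecules, unless something else is named. The calculation gives a 4.1 kcal/mol barrier in electronic energy above the separated molecules at B3LYP-D3(BJ)/def2-SVP in the gas phase. For the two sides I note a -34.1 kcal/mol reaction energy in electronic energy between the separate, relaxed molecules of the two sides at B3LYP-D3(BJ)/def2-SVP in the gas phase.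

Next comes another basis set. The functional stays. The step now shows a 9.2 kcal/mol barrier in electronic energy above the separated molecules at B3LYP-D3(BJ)/def2-TZVP//B3LYP-D3(BJ)/def2-SVP in the gas phase. From B3LYP-D3(BJ)/def2-SVP to B3LYP-D3(BJ)/def2-TZVP//B3LYP-D3(BJ)/def2-SVP the barrier, counted from the separated molecules, rises by 5.1 kcal/mol; both barriers are in electronic energy in the gas phase. On the side of the reaction energy I write down a -24.8 kcal/mol reaction energy in electronic energy between the separate, relaxed molecules of the two sides at B3LYP-D3(BJ)/def2-TZVP//B3LYP-D3(BJ)/def2-SVP in the gas phase.

Now I change the functional and return to the basis set I started from. I note a 2.0 kcal/mol barrier in electronic energy above the separated molecules at PBE0-D3(BJ)/def2-SVP//B3LYP-D3(BJ)/def2-SVP in the gas phase. From B3LYP-D3(BJ)/def2-SVP to PBE0-D3(BJ)/def2-SVP//B3LYP-D3(BJ)/def2-SVP the barrier, counted from the separated molecules, falls by 2.1 kcal/mol; both barriers are in electronic energy in the gas phase. The two sides stand at a -42.8 kcal/mol reaction energy in electronic energy between the separate, relaxed molecules of the two sides at PBE0-D3(BJ)/def2-SVP//B3LYP-D3(BJ)/def2-SVP in the gas phase.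

Two further functionals remain, each with the basis set of my second stop. I take them one at a time. The step has a 6.9 kcal/mol barrier in electronic energy above the separated molecules at ωB97M-V/def2-TZVP//B3LYP-D3(BJ)/def2-SVP in the gas phase. From B3LYP-D3(BJ)/def2-SVP to ωB97M-V/def2-TZVP//B3LYP-D3(BJ)/def2-SVP the barrier, counted from the separated molecules, rises by 2.8 kcal/mol; both barriers are in electronic energy in the gas phase. Its partner number is a -36.5 kcal/mol reaction energy in electronic energy between the separate, relaxed molecules of the two sides at ωB97M-V/def2-TZVP//B3LYP-D3(BJ)/def2-SVP in the gas phase.

One stop is left. Here I find a 9.3 kcal/mol barrier in electronic energy above the separated molecules at ωB97X-D/def2-TZVP//B3LYP-D3(BJ)/def2-SVP in the gas phase. From B3LYP-D3(BJ)/def2-SVP to ωB97X-D/def2-TZVP//B3LYP-D3(BJ)/def2-SVP the barrier, counted from the separated molecules, rises by 5.2 kcal/mol; both barriers are in electronic energy in the gas phase. I close the list with a -34.1 kcal/mol reaction energy in electronic energy between the separate, relaxed molecules of the two sides at ωB97X-D/def2-TZVP//B3LYP-D3(BJ)/def2-SVP in the gas phase.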